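How high a barrier stands in the way when the ring of this molecule starts to move? Take the drawing first: `[c:5]1(nc(c[nH]1)-c1cccc(c1)C(F)(F)F)[C@H:4]1[CH2:8][CH2:3][C@H:1]([CH2:6]N(C)S(=O)(c2ccccc2)=O)[CH2:7][CH2:2]1`. Structures and energies were computed with a neural network potential, OrbMol v2. Now read what you have in front of you. The part that moves is the carbon ring C1-C3-C8-C4-C2-C7. The motion is a cyclohexane ring moving out of its chair. You will find C1 and C4 facing each other across this ring, with C3 and C8 along one side and C2 and C7 along the other. Those four carry only hydrogens, and all the substitution sits at C1 and C4. C1 carries C6, a methylene group leading to a nitrogen. That nitrogen bears a methyl group and a sulfonyl group, and the sulfonyl sulfur holds a phenyl ring. C4 carries C5, which belongs to an imidazole ring and sits between its two nitrogens. That imidazole carries a phenyl ring with a trifluoromethyl group at a meta position.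

The drawing fixes the configuration at C1 and C4, yet it leaves the shape of the ring open. Where do the two groups point at the start? In the chair, C6 on C1 is equatorial and C5 on C4 is equatorial. And where does the ring go? The two minima are a chair and a twist-boat. How deep is the pucker at each point? The ring's puckering amplitude reads 0.59 Å at the top, against 0.58 Å in the chair and 0.76 Å in the twist-boat. The potential mimics ωB97M-V in def2-TZVPD. What, then, does the climb cost? Counting starts at the starting minimum, with gas-phase electronic energy. Leaving the chair costs a barrier of 7.5 kcal/mol. A single starting conformer underlies the barrier. From the twist-boat, the same top costs 6.2 kcal/mol for the reverse step. The end lies 1.3 kcal/mol above the start. Other ways out of this chair, and the other chair, were not computed.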